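`CO[B:9](OC)[C@@H:1]1[CH:4]=[CH:5][CH:3]=[C:7]1Br>>CO[B:9](OC)[C@H:4]1[CH:1]=[C:7](Br)[CH:3]=[CH:5]1`

`CO[B:9](OC)[C@H:1]1[CH:4]=[CH:5][CH:3]=[C:7]1c1ccncc1>>CO[B:9](OC)[C@@H:4]1[CH:1]=[C:7](c2ccncc2)[CH:3]=[CH:5]1`

The pair shown is made of two reactions of a single class: from left to right as drawn, a [1,5]-sigmatropic shift of a boryl group around a cyclopentadiene ring each time.

Both the bromo member and the 4-pyridyl member are built on a five-membered carbon ring with a dimethoxyboryl group attached, and the labels mark the same ring positions in each. On the left-hand side of each reaction, the boron atom B9 is bonded to C1, the one ring carbon with no double bond, and the double bonds of the ring are C4-C5 and C3-C7. In both members the right-hand side has the new bond B9-C4, and B9-C1 is gone. C1-C7 and C5-C3 rise to double bonds, while C4-C5 and C3-C7 drop to single bonds. C4 is then the ring carbon with no double bond. One group differs between the two members, the substituent on C7: a bromine atom in the bromo member, and in the 4-pyridyl member a pyridine ring joined to C7 through the carbon opposite its nitrogen. This group is bonded to C7 on both sides, and C7 is itself an atom whose ring bonds change, as an end of C1-C7 and of C3-C7. On the left-hand side C7 is bonded to C1, so the group stands next to the carbon that bears boron. On the right-hand side C1 lies between C7 and C4, so one ring atom separates C7 from the carbon that bears boron.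

Which member has the lower, that is the more negative, reaction energy is said only for differences above 1.0 kcal/mol; the four numbers rest on the structures optimised at B3LYP-D3(BJ)/def2-SVP; both reaction energies are defined alike: the difference between the reactant and the product, each at its lowest located minimum, with the left-hand side subtracted; what is compared throughout is the electronic reaction energy in the gas phase. For the reaction energy at M06-2X/def2-TZVP the calculation returns -1.2 kcal/mol for the bromo member and 2.5 kcal/mol for the 4-pyridyl member; the difference comes to 3.7 kcal/mol, and the lower value belongs to the bromo member. The bromo member's reaction energy at ωB97M-V/def2-TZVP amounts to -1.0 kcal/mol, the 4-pyridyl member's to 2.4 kcal/mol; the two differ by 3.4 kcal/mol, with the bromo member the lower. Run the 4-pyridyl member's reaction forwards and the bromo member's backwards, on paper: the energy of that exchange is the 4-pyridyl member's reaction energy less the bromo member's. From M06-2X/def2-TZVP to ωB97M-V/def2-TZVP, +0.2 kcal/mol is the shift of the bromo member's reaction energy and -0.1 kcal/mol that of the 4-pyridyl member's; the difference between the two changes by 0.3 kcal/mol, from +3.7 kcal/mol to +3.4 kcal/mol. For 71 pairs from 53 reactions of the class, by size, reaction energies shift by 0.1 kcal/mol in the median and differences change by 0.2 kcal/mol; eight in ten differences change by no more than 0.3 kcal/mol; for the 40 pairs that can be ranked at M06-2X/def2-TZVP, the ranking at ωB97M-V/def2-TZVP is the same in 31, reversed in none and too close to call in 9; that count includes this pair. In the case of one more pair from this class, estimate the difference at ωB97M-V/def2-TZVP by the one at M06-2X/def2-TZVP; eight times out of ten the two lie within 0.3 kcal/mol; in 31 of the 40 ranked pairs the lower member stays the same; for a single reaction energy the median shift, 0.1 kcal/mol, is not above the 0.2 kcal/mol by which a difference changes; the 0.3 kcal/mol reflects how the differences scatter, not how accurate either level is. This pair: a change of 0.3 kcal/mol in the difference, within the 0.3 kcal/mol that covers eight pairs in ten; the ranking is the same both times: the bromo member lies lower at M06-2X/def2-TZVP and at ωB97M-V/def2-TZVP.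

How often such an estimate holds was counted on some computed cases of the class; for further cases it may hold less often.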